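We begin at the reactant end of the path, with the step as drawn on the board: `N#C[C:3](=[CH2:7])[CH-:9][N+:1]#[C:6]C1OCCO1>>N#C[C:3]1=[CH:9][N:1]=[C:6](C2OCCO2)[CH2:7]1`. As drawn, from left to right, this step is a 1,5-electrocyclisation of a C-vinyl nitrile ylide.

Let us read the left side slowly. C3 carries the cyano group and a double bond to C7, a methylene end. C3 is also joined to C9, a carbon with one hydrogen and a formal negative charge. C9 is bonded to N1, which has a formal positive charge and a triple bond to C6, and C6 carries the dioxolane ring. So the chain runs C7, C3, C9, N1, C6, with a carbon at each of its two ends.

Now we turn to the right side. The new bond as drawn is C6-C7, and it joins those two ends, so a ring closes. The product holds two five-membered rings, the dioxolane and the new one. Comparing the drawings, we see that C3-C7 drops to a single bond, C9-C3 rises to a double bond, and C6-N1 drops from a triple to a double bond. The formal charges of the left side are gone on the right, and C9 and C7 keep their hydrogens.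

We want energies and bond orders along the way. What follows is electronic energy at B3LYP-D3(BJ)/def2-SVP in the gas phase, with each barrier counted from the minimum at the reactant end of the path, wherever nothing else is named. Bond orders are Wiberg bond orders in the IAO basis.

We start with the atoms C6 and C7. Once 1% of the stretch of the path in which the bonds change lies behind, the electronic energy at B3LYP-D3(BJ)/def2-SVP in the gas phase has come to 8.7 kcal/mol above the minimum at the reactant end of the path; C6-C7 measures 2.77 Å (bond order 0.15).

Where does the transition state lie? The transition state is reached at 29% of the stretch of the path in which the bonds change. How high does it stand? The climb comes out as an 11.6 kcal/mol barrier at B3LYP-D3(BJ)/def2-SVP in the gas phase, in electronic energy, above the minimum at the reactant end of the path. Beside it stands a 9.7 kcal/mol barrier at ωB97M-V/def2-TZVP//B3LYP-D3(BJ)/def2-SVP in the gas phase, in electronic energy, above the minimum at the reactant end of the path. How far has the bond change come at that saddle point? Judged by how far the bond change has come at the transition state, 23% (under 40% early, over 60% late), the transition state is early; the per cent of the stretch says where it lies on the way, which is another measure.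

Where on the path does C6-C7 reach the midpoint of its change? C6-C7 is half changed at 49% of the stretch of the path in which the bonds change. The path has a single stage.

We look again at the atoms C6 and C7. Once 77% of the stretch of the path in which the bonds change lies behind, the electronic energy at B3LYP-D3(BJ)/def2-SVP in the gas phase has come to 12.7 kcal/mol below the minimum at the reactant end of the path; C6-C7 measures 1.89 Å (bond order 0.85). The path goes on beyond the point at 77% of that stretch: the energy there is still 31.7 kcal/mol above the minimum at the product end of the path. Overall, the step has a -44.4 kcal/mol reaction energy at B3LYP-D3(BJ)/def2-SVP in the gas phase, in electronic energy, between the minima at the two ends of the path. B3LYP-D3(BJ)/def2-SVP puts this step's reaction energy too high: on the same geometries ωB97M-V/def2-TZVP gives -52.4 kcal/mol.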